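Notes to self on `C/[CH:3]=[CH:7]\[C:4](=[O:2])[NH:6]C>>C[CH:3]([CH:7]=[C:4]=[O:2])[NH:6]C`, starting from the drawing. The reactant `C/[CH:3]=[CH:7]\[C:4](=[O:2])[NH:6]C` is an amide joined to an alkene. C4 is the carbonyl carbon: it carries O2, the nitrogen N6 and the alkene carbon C7. N6 has one hydrogen and one methyl group. C7 is doubly bonded to C3, and C3 carries a methyl group and a hydrogen. In the product `C[NH:6][CH:3](C)[CH:7]=[C:4]=[O:2]` the nitrogen, still with its methyl group and its hydrogen, sits on C3, and C7, C4 and O2 are left as a chain of two cumulated double bonds.

Reading the bond changes off the two drawings: N6-C3 forms and N6-C4 breaks, so the methylamino group moves from one end of the three-carbon unit to the other. C7-C3 drops to a single bond. C4-C7 rises to a double bond. O2 stays doubly bonded to C4 in both drawings, and I give it no further word. At the saddle point the reacting atoms N6, C4, C7 and C3 form a ring of four atoms.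

The structures were optimised once, saddle point and the minima on both sides, and each other level is a single point on those structures. The open questions: how high is the barrier for this shift at the geometry's own level, what does each of the other levels give for it, and how much does the number move from level to level?

Convention before any energy: barriers are counted from the minimum at the reactant end of the path; unless something else is named they are given in electronic energy, in the gas phase, at B3LYP-D3(BJ)/def2-SVP.

For the barrier, the calculation gives the whole set side by side: keeping the structures of the saddle point and of the minima on both sides as B3LYP-D3(BJ)/def2-SVP gave them, the barrier in electronic energy above the minimum at the reactant end of the path in the gas phase is 58.1 kcal/mol at B3LYP-D3(BJ)/def2-SVP, 59.2 kcal/mol at B3LYP/def2-SVP, 60.1 kcal/mol at M06-2X/def2-TZVP and 58.5 kcal/mol at ωB97M-V/def2-TZVP.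

Reaction energies next, in the same order of levels. At the geometry's own level the calculation gives a reaction energy in electronic energy between the minima at the two ends of the path at B3LYP-D3(BJ)/def2-SVP in the gas phase that comes to 25.4 kcal/mol. Leaving out the dispersion term gives a reaction energy in electronic energy between the minima at the two ends of the path at B3LYP/def2-SVP//B3LYP-D3(BJ)/def2-SVP in the gas phase that comes to 26.2 kcal/mol. The next level gives a reaction energy in electronic energy between the minima at the two ends of the path at M06-2X/def2-TZVP//B3LYP-D3(BJ)/def2-SVP in the gas phase that comes to 22.3 kcal/mol. The remaining level gives a reaction energy in electronic energy between the minima at the two ends of the path at ωB97M-V/def2-TZVP//B3LYP-D3(BJ)/def2-SVP in the gas phase that comes to 22.4 kcal/mol.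

Now the shifts of the barrier against the geometry's own level. On the dispersion term the calculation finds that at B3LYP-D3(BJ)/def2-SVP, in electronic energy, the D3(BJ) dispersion term lowers the barrier, counted from the minimum at the reactant end of the path, by 1.1 kcal/mol. Then the calculation finds that going from B3LYP-D3(BJ)/def2-SVP to M06-2X/def2-TZVP//B3LYP-D3(BJ)/def2-SVP, in electronic energy in the gas phase, raises the barrier, counted from the minimum at the reactant end of the path, by 2.0 kcal/mol. For the remaining level it finds that going from B3LYP-D3(BJ)/def2-SVP to ωB97M-V/def2-TZVP//B3LYP-D3(BJ)/def2-SVP, in electronic energy in the gas phase, moves the barrier, counted from the minimum at the reactant end of the path, by 0.4 kcal/mol, which counts as about the same.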